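`C/[CH:1]=[CH:7]/C.Fc1cc(F)cc([C:9](=[O:8])[O:5][OH:2])c1>>C[C@@H:1]1[C@@H:7](C)[O:2]1.Fc1cc(F)cc([C:9]([OH:8])=[O:5])c1`

`C/[CH:1]=[CH:7]/C.CC(C)[C:9](=[O:8])[O:5][OH:2]>>C[C@@H:1]1[C@@H:7](C)[O:2]1.CC(C)[C:9]([OH:8])=[O:5]`

Taken from left to right as drawn, the one reaction is an epoxidation of an alkene by a peracid (the Prilezhaev reaction) and so is the other.

The one change between the two structures is the group on C9: a 3,5-difluorophenyl ring in the 3,5-difluorophenyl member, an isopropyl group in the isopropyl member. The left-hand side of each reaction has two molecules. One is an alkene, whose carbons C1 and C7 are joined by a double bond and each bear a methyl group. The other is a peracid, in which C9 is double-bonded to O8 and single-bonded to O5, and a chain runs from O5 through O2 to H2. The right-hand side has an epoxide and a carboxylic acid. The epoxide is a three-membered ring of two carbons and one oxygen. C1-O2 and C7-O2 are the new bonds of that ring, and C1-C7 drops to a single bond. H2-O8 forms, which gives the acid its hydroxyl group. O2-O5 breaks, and O2-H2 breaks. O5-C9 rises to a double bond, and C9-O8 drops to a single bond. The changed group is bonded directly to C9, in the peracid on the left-hand side and in the acid on the right-hand side. C9 is an atom whose bonds change, and O5 and O8 are its neighbours. O5 separates O2 from C9 on the left-hand side. On the right-hand side, O2 belongs to the ring, a different molecule from the one with the group. C1 and C7 lie in the molecule without the group on both sides.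

The structures of reactants and products were optimised once, at B3LYP-D3(BJ)/def2-SVP, and both levels use them; lower means further towards the negative; at 1.0 kcal/mol or less apart, two reaction energies are too close to call; for both members the reaction energy is taken between the separate, relaxed molecules of the two sides, right-hand side less left-hand side; neither the kind of energy nor the medium changes: each number is an electronic reaction energy in the gas phase.

At M06-2X/def2-TZVP, -56.6 kcal/mol is computed as the reaction energy of the 3,5-difluorophenyl member, -55.1 kcal/mol as that of the isopropyl member; the 3,5-difluorophenyl member's reaction energy is the lower of the two, by 1.5 kcal/mol.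

For the reaction energy at ωB97M-V/def2-TZVP the calculation returns -53.5 kcal/mol for the 3,5-difluorophenyl member and -51.8 kcal/mol for the isopropyl member: a difference of 1.7 kcal/mol, and the 3,5-difluorophenyl member lies lower.

Run the isopropyl member's reaction forwards and the 3,5-difluorophenyl member's backwards, on paper: the energy of that exchange is the isopropyl member's reaction energy less the 3,5-difluorophenyl member's.

The 3,5-difluorophenyl member's reaction energy shifts by +3.1 kcal/mol between M06-2X/def2-TZVP and ωB97M-V/def2-TZVP; the isopropyl member's shifts by +3.3 kcal/mol; the difference reads +1.5 kcal/mol at M06-2X/def2-TZVP and +1.7 kcal/mol at ωB97M-V/def2-TZVP and so changes by 0.2 kcal/mol.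

Within the class (570 counted pairs from 412 reactions), 0.1 kcal/mol is the median size of a difference's change, 3.1 kcal/mol that of a reaction energy's shift; in eight pairs out of ten the change is 0.4 kcal/mol or less; a lower member is named at M06-2X/def2-TZVP in 315 pairs; at ωB97M-V/def2-TZVP that member stays lower in 292, gives way in none, and the call is too close in 23; this pair was itself counted.

Given a further pair from this class, no correction is applied: the difference at M06-2X/def2-TZVP is taken over at ωB97M-V/def2-TZVP, and eight times out of ten that misses by 0.4 kcal/mol or less; the lower member stays the lower in 292 of 315 pairs that can be ranked; one reaction energy alone shifts by 3.1 kcal/mol in the median, at least double the 0.1 kcal/mol of a difference; agreement between the two settings is counted; the accuracy of either level is a separate matter.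

Held against that rule, this pair's difference changes by 0.2 kcal/mol, within the rule's 0.4 kcal/mol; and the 3,5-difluorophenyl member keeps the lower reaction energy from M06-2X/def2-TZVP to ωB97M-V/def2-TZVP.

How often such an estimate holds was counted on some computed cases of the class; for further cases it may hold less often.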